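Good morning, everyone. Here is today's step on the board: `o1cccc1-c1ncc(/[CH:6]=[N:9]/c2ccc(cc2)F)cn1.[C@@H]1([N:8](CCC1)[C:11]1CCOC[CH:1]=1)[C:2](=O)[OH:3]>>O=[C:2]([O-:3])[C@H]1/[N+:8](CCC1)=[C:11]1/[C@H:1]([C@H:6](c2cnc(-c3occc3)nc2)[NH:9]c2ccc(F)cc2)COCC1`.

Cover the numbers and take the forecaster's first thought. The forecaster pictured the enamine carbon C1 attacking the imine carbon C6 while the acid delivered H3 to N9. It pictured one concerted but asynchronous act in a cyclic arrangement.

In kind, the step is an addition of a proline enamine to an imine.

What would you weigh next? The forecaster judged the partners to be well matched. It reasoned that the lone pair on the ring nitrogen would push density onto C1. It thought the pyrimidine on C6 should make the imine a good acceptor. What about the barrier? The forecaster argued that charge separation in the gas phase would cost free energy. It expected the close ion pairing of the cyclic arrangement to offset most of that cost, and it concluded that the barrier would rest on that offset.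

Where should the carbon-carbon bond stand at the saddle point? The forecaster reasoned that the gas phase should favour a fairly late transition state for that bond. It argued that charge separation would become affordable only once the new bond was well developed. And the proton? The forecaster reasoned that proton transfer would neutralise the charge developing on N9. It judged that N9 should be more basic than the carboxylate at that stage of the attack. It expected the proton to be well advanced towards N9 at the saddle point.

Now you may uncover the calculation. Barriers start from the partners' complex, in gas-phase free energy (298 K, 1 atm, Grimme's treatment of low modes). Both energies and geometries stem from OrbMol v2, a neural network potential.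

How high is the climb? This step has a 19.0 kcal/mol barrier. The blind guess of 13.0 kcal/mol for the barrier lies 6.0 kcal/mol under the calculated value. Next comes a 6.7 kcal/mol reaction energy from one end of the path to the other. Just one starting conformer and arrangement of the partners was followed.

Now read the drawn structures. C6-C1 forms, N9-H3 forms and H3-O3 breaks. C11-C1 drops to a single bond, N8-C11 turns into a double bond, and N9-C6 drops to a single bond. In the reactant, O3 carries H3, with H3-O3 measuring 0.97 Å at the reactant end of the path.

Where does the carbon-carbon bond stand at the saddle point? The optimised structure shows C6-C1 measuring 2.25 Å at the saddle point. The forecast of 2.05 Å for C6-C1 is 0.20 Å shorter than the calculated value. In the product you find C6-C1 measuring 1.59 Å at the product end of the path.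

How far have the bonds changed at the saddle point? Wiberg bond orders were computed with GFN2-xTB. Around C6 you read a C6-C1 bond order of 0.31 at the saddle point and an N9-C6 bond order of 1.37. In the enamine part the computed values are a C11-C1 bond order of 1.36 and an N8-C11 bond order of 1.38. The carboxyl group shows an O3-C2 bond order of 1.42.

And the proton? Its bond to O3 shows an H3-O3 distance of 1.61 Å at the saddle point and an H3-O3 bond order of 0.10. On the nitrogen side you see an N9-H3 bond order of 0.79. In the product, N9 and H3 have N9-H3 at 1.02 Å at the product end. Back at the saddle point, the computation yields N9-H3 at 1.05 Å at the saddle. The forecast of 1.15 Å for N9-H3 is 0.10 Å longer than the calculated value. The potential was built to copy ωB97M-V with def2-TZVPD. The energy of the saddle point was lowered by three tenths of a kcal/mol, a shift fitted to DFT on similar steps.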